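A: The step as drawn is `Cc1nc2sc(C(=O)Nc3cccc4cccnc34)c(N)c2cc1[C@@H:9]([O:2][C:8](C)=[O:3])[CH3:4]>>C[C:8]([OH:3])=[O:2].Cc1nc2sc(C(=O)Nc3cccc4cccnc34)c(N)c2cc1[CH:9]=[CH2:4]`. On C9 sit O2, C4, a ring carbon and one hydrogen. That ring carbon belongs to a six-membered ring with one nitrogen, and its neighbour in the ring bears a methyl group.

B: What else is on the ring system?

A: The amino group and the amide group stand on the five-membered ring that holds the sulfur.

B: And on the acetate side?

A: O2 is bonded to C8, and C8 also carries the carbonyl oxygen O3 and a methyl group. H4 sits on C4, which is a methyl carbon in the reactant.

B: Which bonds have to change, reading only the two sides of the drawing?

A: O3-H4 forms, O2-C9 breaks and C4-H4 breaks. C8-O2 rises to a double bond, C8-O3 becomes a single bond, and C9-C4 rises to a double bond.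

Read left to right, the step is a loss of acetic acid from an acetate.

B: The oxygen that gains H4 is then a different atom from the oxygen that leaves C9. What are the distances at the transition state?

A: The computed structure has O3-H4 of length 1.39 Å and O2-C9 at 2.14 Å and C4-H4 at 1.26 Å in the transition structure. Beside those stand O2-C9 measuring 1.46 Å at the path's start and C4-H4 measuring 1.09 Å at the path's reactant end. For the new bond to hydrogen, the calculation returns O3-H4 measuring 0.97 Å at the product end.

B: Distances alone leave open how much bonding each contact carries. What do the bond orders say?

A: For this question, GFN2-xTB yielded the Wiberg bond orders. The computed values are O3-H4 with a bond order of 0.29 in the transition state, O2-C9 with a bond order of 0.22 and C4-H4 with a bond order of 0.52.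

B: And the bonds that are drawn with a new order on the product side?

A: Around C8 the same structure carries C8-O3 with a bond order of 1.42 in the transition structure and C8-O2 with a bond order of 1.49. The remaining bond comes in with C9-C4 with a bond order of 1.35.

B: Now the energies. Where do they come from?

A: The origin of both geometries and energies is a neural network potential named OrbMol v2. The potential stands in for ωB97M-V/def2-TZVPD. Each electronic energy includes a correction from a small network trained on related steps at the potential's target DFT level. For the energies, barriers start from the reactant-side minimum, as gas-phase electronic energy.

B: How large is the barrier?

A: The calculation finds a 46.3 kcal/mol barrier. The path started from one initial conformer.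

B: And where does the step finish, with acetic acid and the vinyl compound on the right of the drawing?

A: The computed balance for the step is a reaction energy that comes to 8.5 kcal/mol from the first minimum to the last, the products staying together as one complex. Zero-point energy is not part of the electronic energies, and a hydrogen moves in this step.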